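This discussion takes up the reactant end of the path, with the two molecules as drawn: `COC(=O)[N-:7][N+:4](C)=[CH2:2].COC[C:8]#[CH:6]>>COC[C:8]1=[CH:6][N:7](C(=O)OC)[N:4](C)[CH2:2]1`.

The step drawn here, read from left to right, is a 1,3-dipolar cycloaddition of an azomethine imine to an alkyne.

The azomethine imine, `[CH2:2]=[N+:4](C)[N-:7]C(=O)OC`, carries its formal charges on neighbouring nitrogens. C2 is a methylene end, doubly bonded to N4, which bears a methyl group and the positive charge. N4 is joined to N7, which bears the negative charge and a methoxycarbonyl group. The alkyne, `[CH:6]#[C:8]COC`, has a hydrogen on its terminal carbon C6 and a methoxymethyl group on C8.

Two bonds form, C2-C8 and N7-C6, and each joins an end of one molecule to an end of the other. The methylene carbon C2 meets the substituted alkyne carbon C8, and the negatively charged nitrogen N7 meets the terminal carbon C6. C2-N4 drops to a single bond, and C8-C6 is drawn as a double bond in the product. The product as drawn holds a five-membered ring and no formal charges. Within that ring, N7 carries the methoxycarbonyl group, N4 the methyl group and C8 the methoxymethyl group.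

Two conventions apply to what comes next. By bond order is meant the Wiberg bond order in the IAO basis, by charge the IAO charge. Unless the sentence names something else, read every energy as electronic energy at B3LYP-D3(BJ)/def2-SVP in the gas phase and every barrier as measured from the complex of the two partners.

Three matters are open at this stage: the height of the barrier, the place of the transition state on the path, and the state of the forming bonds there. The atoms to watch are the pairs C2 and C8, and N7 and C6. 3% of the way along the stretch of the path in which the bonds change, the electronic energy at B3LYP-D3(BJ)/def2-SVP in the gas phase lies 4.2 kcal/mol above the complex of the two partners; C2-C8 measures 2.74 Å (bond order 0.07), N7-C6 measures 2.51 Å (0.08).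

How high is the saddle point? The calculation gives a barrier that comes to 8.5 kcal/mol above the complex of the two partners, in electronic energy at B3LYP-D3(BJ)/def2-SVP in the gas phase. Beside it stands a barrier that comes to 11.9 kcal/mol above the complex of the two partners, in electronic energy at ωB97M-V/def2-TZVP//B3LYP-D3(BJ)/def2-SVP in the gas phase.

Where does the transition state lie? 34% of the stretch of the path in which the bonds change lies before the transition state.

And what do the bond orders of the forming pair say of its position? The two forming bonds have made 25% of their change in bond order at the transition state, on average: by that measure (under 40% early, over 60% late) it is early; where it lies on the way, in per cent of the stretch, is another measure. The path runs in one stage.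

Beyond the saddle point, attention returns to C2-C8 and N7-C6. 76% of the way along the stretch of the path in which the bonds change, the electronic energy at B3LYP-D3(BJ)/def2-SVP in the gas phase lies 20.5 kcal/mol below the complex of the two partners; C2-C8 measures 1.71 Å (bond order 0.86), N7-C6 measures 1.81 Å (0.77).

The path goes on beyond the point at 76% of that stretch: the energy there is still 40.7 kcal/mol above the minimum at the product end of the path. The step comes out with a reaction energy of -61.2 kcal/mol between the minima at the two ends of the path, in electronic energy at B3LYP-D3(BJ)/def2-SVP in the gas phase.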